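I look at the drawing: `C[C:3]#[N+:6][C-:7](c1ccc(Cl)cc1)[CH:1]=[CH2:4]>>C[C:3]1=[N:6][C:7](c2ccc(Cl)cc2)=[CH:1][CH2:4]1`.

One bond has to be made, C3-C4. None has to be broken. That is the whole list of bonds made and lost, and I commit to it. Now the bonds that stay but change in the drawing. C1-C4 drops to a single bond. C7-C1 rises to a double bond. C3-N6 is drawn triple on the left and double on the right. C7-N6 is drawn single on both sides.

Next I read the atoms. On the left, N6 carries the plus and C7 carries the minus. The right side carries no formal charge. C3 bears the methyl group on both sides. C7 bears the chlorophenyl group on both sides. C3 has two neighbours on the left and three on the right. C4 has one neighbour among the heavy atoms on the left and two on the right. I walk the chain: C3, N6, C7, C1, C4. Its two ends are C3 and C4, so a ring closes. The product has a five-membered ring.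

The step drawn here, read from left to right, is a 1,5-electrocyclisation of a C-vinyl nitrile ylide.

Before I follow the path I fix my terms: energies are given in electronic energy at B3LYP-D3(BJ)/def2-SVP in the gas phase, unless something else is named, and a barrier is counted from the minimum at the reactant end of the path. Also, by bond order is meant the Wiberg bond order in the IAO basis. The path runs in one stage.

I keep my eye on C3 and C4, the two atoms that have to meet: 1% into the stretch of the path in which the bonds change, the electronic energy at B3LYP-D3(BJ)/def2-SVP in the gas phase stands at 7.3 kcal/mol above the minimum at the reactant end of the path; C3-C4 is 2.78 Å long (bond order 0.13).

Where does the transition state lie? The transition state lies at 32% of the stretch of the path in which the bonds change.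

How high is the barrier? The calculation gives a barrier in electronic energy above the minimum at the reactant end of the path at B3LYP-D3(BJ)/def2-SVP in the gas phase that comes to 11.3 kcal/mol. Right beside it stands a barrier in electronic energy above the minimum at the reactant end of the path at ωB97M-V/def2-TZVP//B3LYP-D3(BJ)/def2-SVP in the gas phase that comes to 8.8 kcal/mol.

Is this transition state early or late? Judged by how far the bond change has come at the transition state, 24% (under 40% early, over 60% late), the transition state is early; the per cent of the stretch says where it lies on the way, which is another measure.

I stay with the new bond. Where on the way does C3-C4 reach half of its change? C3-C4 reaches half of its change at 51% of the stretch of the path in which the bonds change.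

I go on along the path and look at C3-C4 once again: 74% into the stretch of the path in which the bonds change, the electronic energy at B3LYP-D3(BJ)/def2-SVP in the gas phase stands at 8.2 kcal/mol below the minimum at the reactant end of the path; C3-C4 is 1.95 Å long (bond order 0.80).

At 74% of that stretch the path is not yet at its end: the energy there lies 35.0 kcal/mol above the minimum at the product end of the path. For the whole step I get a -43.2 kcal/mol reaction energy in electronic energy between the minima at the two ends of the path at B3LYP-D3(BJ)/def2-SVP in the gas phase. This step's reaction energy is better taken from ωB97M-V/def2-TZVP, which on the same geometries gives -52.4 kcal/mol.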